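Look at what sits on the reacting atoms in `[CH:5]#[N+:4][NH-:6].CCO[C:8]#[CH:9]>>CCO[c:8]1[cH:5][n:4][nH:6][cH:9]1`. On the left stands a nitrile imine, a chain of three atoms: C5, N4 and N6. What does each atom carry? C5 carries one hydrogen and is drawn with a triple bond to N4, N4 bears the formal plus charge, and N6 bears the formal minus charge along with its own hydrogen. You find no carbon group anywhere on this chain: its two ends carry hydrogens alone.

Now the alkyne. C8 and C9 are joined by a triple bond, C8 carries the ethoxy group through its oxygen, and C9 carries one hydrogen. So the ethoxy group sits directly on one reacting carbon and next to the other. That oxygen is itself no reacting atom: it stays bonded to C8 and to its ethyl group from left to right.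

Which ends meet? Two pairings exist: C5 with C8 and N6 with C9, or C5 with C9 and N6 with C8. The reaction as drawn takes the pairing of C5 with C8. So C5-C8 forms and N6-C9 forms, two new bonds in the same step.

What comes out? The product as drawn holds a five-membered ring of three carbons and two neighbouring nitrogens, and it bears no formal charge. Who keeps what? The ethoxy group stays on C8, C5 and C9 keep their hydrogens, and N6 keeps its hydrogen, so N4 is the ring nitrogen that carries none. And the two triple bonds? C5-N4 and C8-C9, triple on the left, stand as ring bonds on the right. Both new bonds belong to one step, with one saddle point on the way from the two partners to the product.

Energies are electronic, at B3LYP-D3(BJ)/def2-SVP; the barrier is counted from the complex of the two partners; each number in a solvent rests on single points at the gas-phase geometries and is set against the gas phase; 0.5 kcal/mol or less counts as about the same. For this step the calculation finds a barrier of 11.5 kcal/mol in the gas phase. The conductor-like model raises the barrier by 0.9 kcal/mol in acetonitrile and raises it by 0.5 kcal/mol in toluene: the second counts as about the same as in the gas phase. SMD raises the barrier by 0.2 kcal/mol in acetonitrile and leaves it unchanged to the tenth of a kcal/mol in toluene: both count as about the same as in the gas phase. For acetonitrile SMD leaves the barrier 0.7 kcal/mol below the conductor-like model's, the larger of the two gaps between the models. By charge is meant the IAO charge. The labelled atoms are C5, N4 and N6 of the nitrile imine and C8 and C9 of the alkyne, and at them C5-C8 and N6-C9 form and C5-N4 and C8-C9 go from triple bonds to ring bonds. Signs aside, the labelled atoms bear 0.21 e less charge at the transition state than at the reactant end of the path. Of every 100 steps computed alike whose labelled atoms bear over 0.10 e less charge, signs aside, at the transition state, acetonitrile in the conductor-like model lowers the barrier in 31, leaves it about the same in 35 and raises it in 34: this step is one of the 34 with the higher barrier; in SMD acetonitrile leaves this step's barrier about the same.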